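`[CH:7]#[N+:3][NH-:8].COC(=O)O[CH:6]=[CH2:1]`

Take the labels C7, N3, N8, C6 and C1 in `[CH:7]#[N+:3][NH-:8].COC(=O)O[CH:6]=[CH2:1]>>COC(=O)O[C@@H:6]1[CH:7]=[N:3][NH:8][CH2:1]1`: which bonds have to be made, and which have to be broken? The step drawn here, read from left to right, is a 1,3-dipolar cycloaddition of a nitrile imine to an alkene. Two bonds form: C7-C6 and N8-C1. Does anything break outright? No bond disappears as drawn; what you see is a loss of drawn order at two places. C7-N3, a triple bond on the left, drops to a double bond. C6-C1, the double bond of the alkene, drops to a single bond.

Now look at what each partner brings. The nitrile imine `[CH:7]#[N+:3][NH-:8]` is a chain of three heavy atoms. C7 is its carbon end and carries one hydrogen. N3 is the central atom, with the formal positive charge and no hydrogen. N8 is the other end, with the formal negative charge and one hydrogen. The two ends of this chain, C7 and N8, are the atoms that take up new bonds. And the alkene `[CH2:1]=[CH:6]OC(=O)OC`? Its two ends differ. C1 is a bare methylene end with two hydrogens. C6 carries one hydrogen and an oxygen, and that oxygen belongs to a methyl carbonate group, which stays untouched in the step. Which end meets which? As drawn, C6 meets C7, and C1 meets N8.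

The product `COC(=O)O[C@@H:6]1[CH:7]=[N:3][NH:8][CH2:1]1` is a neutral ring of five atoms, with both formal charges gone. C6 is now a stereocentre bearing the carbonate oxygen, and N8 keeps its hydrogen inside the ring.

Counted from the separated molecules: electronic energies, gas phase, geometries from B3LYP-D3(BJ)/def2-SVP throughout. From B3LYP/def2-SVP to B3LYP-D3(BJ)/def2-SVP this step's barrier goes from 12.9 kcal/mol to 6.2 kcal/mol: by -6.7 kcal/mol. In its class, 173 steps computed alike, the same change comes to -6.6 kcal/mol in the median and to between -7.9 kcal/mol and -5.7 kcal/mol in eight of ten: this step lies inside that span. For a next step of this class computed alike: add the class's median to the barrier at B3LYP/def2-SVP and allow for 1.3 kcal/mol: in eight of ten or more of these steps the sum lay that near the barrier at B3LYP-D3(BJ)/def2-SVP. For this step too the sum came within the allowance: 6.3 kcal/mol, 0.1 kcal/mol from its barrier at B3LYP-D3(BJ)/def2-SVP; taken as it is, the barrier at B3LYP/def2-SVP misses that at B3LYP-D3(BJ)/def2-SVP by 6.7 kcal/mol; this step is itself among the 173 steps counted.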